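Trust the drawing and nothing else yet: `CC(C)(C)[N+:1](=[CH2:2])[O-:5].O=C[CH:8]=[CH2:4]>>CC(C)(C)[N:1]1[CH2:2][C@H:8](C=O)[CH2:4][O:5]1`. On the left, N1 carries a tert-butyl group and is bonded to two further atoms: C2, a methylene end, by a double bond, and O5 by a single bond. N1 bears a formal positive charge, O5 a formal negative one. In the second partner, `[CH2:4]=[CH:8]C=O`, C8 bears a formyl group and one hydrogen, C4 is a methylene end, and a double bond joins C8 to C4. The step drawn here, read from left to right, is a 1,3-dipolar cycloaddition of a nitrone to an alkene.

Now read the right side atom by atom. C2 is bonded to C8, the carbon with the formyl group, and O5 is bonded to C4, the methylene end. Two bonds form, C2-C8 and O5-C4, and a ring closes through N1, C2, C8, C4 and O5, five atoms in all. C2-N1 drops to a single bond, and C8-C4 drops to a single bond. N1-O5 is drawn single on both sides. The tert-butyl group stays on N1, and the formyl group stays on C8. The right side carries no formal charges.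

That much is certain from the drawing. Energies and timing have to come from the calculation, and it deserves the same scrutiny. What follows is electronic energy at B3LYP-D3(BJ)/def2-SVP in the gas phase, with each barrier counted from the complex of the two partners, wherever nothing else is named. By bond order is meant the Wiberg bond order in the IAO basis. Take the two distances C2-C8 and O5-C4 on the climb. The point at 23% of the stretch of the path in which the bonds change has an electronic energy at B3LYP-D3(BJ)/def2-SVP in the gas phase of 4.8 kcal/mol above the complex of the two partners, with 2.58 Å for C2-C8 (bond order 0.11), 2.13 Å for O5-C4 (0.25).

Where, then, does the transition state lie? The transition state is reached at 50% of the stretch of the path in which the bonds change. Its shape is endo, with the formyl group s-cis to the reacting C8-C4 double bond. How high is it? The calculation gives a barrier of 9.2 kcal/mol above the complex of the two partners, in electronic energy at B3LYP-D3(BJ)/def2-SVP in the gas phase. Beside it stands a barrier of 10.5 kcal/mol above the complex of the two partners, in electronic energy at ωB97M-V/def2-TZVP//B3LYP-D3(BJ)/def2-SVP in the gas phase. And how much of the bond change has happened at that saddle point? Judged by how far the bond changes have come at the transition state, 43% on average (under 40% early, over 60% late), the transition state is central; the per cent of the stretch says where it lies on the way, which is another measure.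

The path has a single stage. Even so, do C2-C8 and O5-C4 change together, or one after the other? Along the path C2-C8 lags behind O5-C4. At which places on the path, exactly? O5-C4 reaches half of its change at 47% of the stretch of the path in which the bonds change, and C2-C8 reaches half of its change at 66% of that stretch.

Beyond the saddle point, look again at C2-C8 and O5-C4. The point at 96% of the stretch of the path in which the bonds change has an electronic energy at B3LYP-D3(BJ)/def2-SVP in the gas phase of 9.7 kcal/mol below the complex of the two partners, with 1.70 Å for C2-C8 (bond order 0.85), 1.46 Å for O5-C4 (0.92). The point at 96% of that stretch is not the path's end: its energy stands 5.9 kcal/mol above the minimum at the product end of the path. The calculation puts the whole step at a reaction energy of -15.6 kcal/mol between the minima at the two ends of the path, in electronic energy at B3LYP-D3(BJ)/def2-SVP in the gas phase.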